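What the forecaster could see was the drawn reaction, `C#[C:3][CH:2](O)[CH2:1][OH:6]>>C#[C:3]/[CH:1]=[CH:2]/O.[OH2:6]`, the list of bonds that change, and the level and medium of the calculation; what it could not see was any number. The structures themselves say this much. In the reactant `C#[C:3][CH:2](O)[CH2:1][OH:6]`, C1 carries the hydroxyl oxygen O6 and the hydrogen H1, and C2 carries a hydroxyl group of its own and the alkynyl carbon C3. In the products `C#[C:3]/[CH:1]=[CH:2]/O` and `[OH2:6]`, O6 and H1 belong to water and C3 is bonded to C1. Between the two drawings O6-H1 forms, C1-C3 forms, C1-H1 breaks, C2-C3 breaks and C1-O6 breaks, and C2-C1 rises to a double bond.

The forecaster reasoned that a loss of water from one saturated carbon would be costly, because the hydrogen would have to go to an oxygen that is itself leaving. It thought that the bridging alkynyl group and the hydroxyl group on C2 would help, but that neither could make such a hydrogen transfer cheap. On the geometry, the forecaster pictured H1 between C1 and O6, with C1-H1 expected to be stretched past its normal length and the hydrogen not yet wholly on oxygen. The forecaster pictured C3 as a bridge between C2 and C1, so that C2-C3 should be long. The forecaster assumed a reaction close to thermoneutral with bond making and bond breaking in balance, and it concluded that the transition state would be central.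

The geometry comes next. At the saddle point the calculation gives lengths of 0.98 Å for O6-H1 and 2.06 Å for C1-C3 and 1.84 Å for C1-H1 and 1.49 Å for C2-C3 and 2.45 Å for C1-O6 at the transition state. For what follows, by bond order is meant the Wiberg bond order in the IAO basis, by charge the IAO charge, at B3LYP-D3(BJ)/def2-SVP on the data set's geometries. On the hydrogen transfer: C1-H1 stands at 87% of its change in bond order at the transition state, and O6-H1 stands at 86% of its change in bond order. On the departing oxygen: C1-O6 stands at 80% of its change in bond order. On the migrating alkynyl carbon: C2-C3 stands at 10% of its change in bond order, and C1-C3 stands at 17% of its change in bond order. On the bond orders themselves: the bond order of C1-H1 at the transition state, 0.12, is smaller than that of C2-C3, 0.94. Over the whole set, on average the several forming and breaking bonds stand at 56% of their change in bond order at the transition state, and the calculation gives a synchronicity of 0.62 at the transition state.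

Now the energies, for which a convention is needed: energies are given in electronic energy at B3LYP-D3/TZVP in the gas phase, unless something else is named, and a barrier is counted from the reactant as the data set optimised it on its own. The energies are the RGD1 data set's own, at B3LYP-D3/TZVP; the set assigned the saddle point to this reaction with a trained classifier and reports no path followed from it at a DFT level; bond orders and charges are ours, at B3LYP-D3(BJ)/def2-SVP on the data set's geometries. The calculation gives an 82.3 kcal/mol barrier in electronic energy at B3LYP-D3/TZVP in the gas phase (above the reactant as the data set optimised it on its own). Between the two sides it gives a 3.0 kcal/mol reaction energy in electronic energy at B3LYP-D3/TZVP in the gas phase (between the molecules of the two sides, each as the data set optimised it on its own). For the back reaction it gives a reverse barrier in electronic energy at B3LYP-D3/TZVP in the gas phase (above the separate products, each as the data set optimised it on its own) that comes to 79.3 kcal/mol.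

The verdicts can be taken item by item. On the barrier: the blind forecast of 84.0 kcal/mol for the barrier in electronic energy at B3LYP-D3/TZVP in the gas phase (above the reactant as the data set optimised it on its own) lies 1.7 kcal/mol over the calculated value and counts as a hit. On the bond from C1 to the hydrogen: the blind forecast of 1.36 Å for C1-H1 at the transition state is 0.48 Å shorter than the calculated value. On the bond from C2 to the alkynyl carbon: the forecast of 1.95 Å for C2-C3 is 0.46 Å longer than the calculated value. On the position of the saddle point: the blind forecast that the transition state would be central holds: the saddle point is central.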